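Start at the reactant end, with every bond still as drawn. The reactant is `O=[N+]([O-])c1ccc([C@@H:7]2[CH:5]=[CH:4][CH:2]=[CH:1]2)cc1`, a five-membered carbon ring that carries a nitrophenyl group. The aryl group sits on C7, and C7 also bears the hydrogen H7. C7 is the one saturated carbon of that ring. Its two ring neighbours are C1 and C5, and each of them belongs to a double bond, C2-C1 on one side and C5-C4 on the other. C4-C2 is the single bond that joins the two double bonds.

The product is `O=[N+]([O-])c1ccc([C:7]2=[CH:5][CH:4]=[CH:2][CH2:1]2)cc1`. Here the former H7 stands on C1, the neighbour of C7, and C1 has become the saturated carbon. The change in bonding can be read straight off the two drawings. H7-C7 breaks and H7-C1 forms. C7-C5 rises to a double bond, and C5-C4 drops to a single bond. C4-C2 rises to a double bond, and C2-C1 drops to a single bond. The aryl group now sits on a carbon of the diene.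

Three questions are open. Where does H7 stand between its two carbons as the energy goes up? Where on the path does the transition state lie? How high is the barrier?

Two conventions come in ahead of the numbers. For the bonding, bond orders are Wiberg bond orders in the IAO basis and charges are IAO charges. For the energies, the level is B3LYP-D3(BJ)/def2-SVP in the gas phase and the energies are given in electronic energy, unless something else is named; a barrier is counted from the minimum at the reactant end of the path.

The thing to watch in the molecule is H7 and its distance to each of the two carbons. On the reactant side of the path, 23% into the stretch of the path in which the bonds change, the electronic energy at B3LYP-D3(BJ)/def2-SVP in the gas phase stands at 14.2 kcal/mol above the minimum at the reactant end of the path; H7-C1 is 1.70 Å long (bond order 0.09), H7-C7 is 1.14 Å long (0.76).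

Next comes the top of the path. In the computed path the transition state comes at 51% of the stretch of the path in which the bonds change, and judged by how far the bond changes have come, the transition state is central. Each of the two bonds to H7 has its own midpoint. H7-C7 reaches half of its change at 51% of the stretch of the path in which the bonds change. H7-C1 reaches half of its change at 55% of that stretch. Do the six bond changes come in separate phases? As for that, along the path the bonds change in one stage.

How high is the top? The calculation gives a 23.0 kcal/mol barrier in electronic energy above the minimum at the reactant end of the path at B3LYP-D3(BJ)/def2-SVP in the gas phase. A single-point energy on the same geometry gives a 24.5 kcal/mol barrier in electronic energy above the minimum at the reactant end of the path at ωB97M-V/def2-TZVP//B3LYP-D3(BJ)/def2-SVP in the gas phase.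

What remains is the product side, where the same two distances from H7 are again the thing to look at. Close to the product end, 96% into the stretch of the path in which the bonds change, the electronic energy at B3LYP-D3(BJ)/def2-SVP in the gas phase stands at 1.8 kcal/mol above the minimum at the reactant end of the path; H7-C1 is 1.13 Å long (bond order 0.85), H7-C7 is 1.84 Å long (0.04).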